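What sits on the reacting atoms in `COc1ccc([C:1]2=[C:4](C)[CH2:6][N:9]=[N:2][CH2:8]2)cc1>>COc1ccc([C:1]([C:4](C)=[CH2:6])=[CH2:8])cc1.[N:9]#[N:2]`? C1 carries a phenyl ring with a methoxy group at its para position, and C4 carries a methyl group. These two carbons share the only carbon-carbon double bond of the ring as drawn. C6 and C8 are methylene carbons, each with two hydrogens and no other group. N9 and N2 carry no substituent: each is bonded to one ring carbon and to the other nitrogen.

How is the ring put together? It has six atoms. Going round from C1, they run C4, C6, N9, N2, C8 and back to C1. The double bonds C4-C1 and N2-N9 are therefore separated by C6 on one side and by C8 on the other.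

Are the two methylene carbons alike? They differ in their neighbours. C6 stands next to C4, the carbon with the methyl group, and C8 stands next to C1, the carbon with the aryl group. The carbon-nitrogen bonds C6-N9 and C8-N2 each join a methylene carbon to a nitrogen, but they sit in these two different surroundings.

What leaves the ring? The product side shows dinitrogen, `[N:9]#[N:2]`, and the diene `[CH2:6]=[C:4](C)[C:1](=[CH2:8])c1ccc(OC)cc1`. C6-N9 and C8-N2 break, which frees both nitrogens as one molecule, and N2-N9 becomes a triple bond.

What becomes of the four ring carbons? They stay in one chain: C8, C1, C4, C6. C6-C4 and C1-C8 rise to double bonds, and C4-C1 drops to a single bond. C6 and C8 become the two ends of the diene, the aryl group stays on C1, the methyl group stays on C4, and no hydrogen moves.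

No structure was relaxed in a solvent: each number there rests on single points at the gas-phase geometries and is set against the gas phase; energies are electronic, at B3LYP-D3(BJ)/def2-SVP, the barrier counted from the minimum at the reactant end of the path; 0.5 kcal/mol or less counts as about the same. The calculation gives the extrusion of dinitrogen a barrier of 12.0 kcal/mol in the gas phase.

The conductor-like model raises the barrier by 2.2 kcal/mol in acetonitrile and raises it by 1.2 kcal/mol in toluene. SMD raises the barrier by 3.1 kcal/mol in acetonitrile and raises it by 1.8 kcal/mol in toluene. Between the conductor-like model and SMD the barrier differs most for acetonitrile: by 0.9 kcal/mol, SMD's being the higher.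

The charges are IAO charges. The labelled atoms are the ring atoms as drawn, C1, C4, C6, N9, N2 and C8: C6-N9 and C8-N2 break, C6-C4 and C1-C8 rise to double bonds, C4-C1 drops to a single bond and N2-N9 becomes a triple bond. Signs aside, the labelled atoms bear about as much charge at the transition state as at the reactant end of the path. Take 100 steps computed alike whose labelled atoms bear about as much charge, signs aside, at the transition state: acetonitrile in the conductor-like model lowers the barrier in 46 of them, leaves it about the same in 36 and raises it in 18; this step is among the 18 with the higher barrier; in SMD acetonitrile raises this step's barrier.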